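Bonds to make and break in `C[C:5](N)=[O:3].C[CH2:1][CH:9](C)[NH2:6]>>[H]/[N:6]=[CH:9]/C.C[C:5](N)([OH:3])[CH2:1]C`: C1-C5 and H6-O3 to make, C9-C1 and N6-H6 to break. In this step, as in every member of its class, a carbon-carbon bond forms, a hydrogen-oxygen bond forms, a carbon-carbon bond breaks, a hydrogen-nitrogen bond breaks, a carbon-nitrogen single bond becomes a double bond and a carbon-oxygen double bond becomes a single bond; the members are steps that start from two molecules, all from a public data set and recomputed here. The class takes in which changing bonds share an atom and leaves out all else in a structure; in size the members go up to 10 non-hydrogen atoms.

On the left of the arrow stands acetamide: C5 is its carbonyl carbon, doubly bonded to O3, and it bears a methyl group and an amino group. Beside it stands sec-butylamine. In that amine C9 is a methine carbon bearing a methyl group, one hydrogen, the nitrogen N6 and the methylene carbon C1; C1 bears two hydrogens and a methyl group; N6 bears two hydrogens, and H6 is one of them. Neither molecule carries a formal charge. C9-C1 breaks, a single bond between two saturated carbons, and C1-C5 forms, which gives C1 the carbonyl carbon as its new neighbour in place of C9. N6-H6 breaks and H6-O3 forms, with H6 bonded to the amine nitrogen on one side of the arrow and to the carbonyl oxygen on the other. C9-N6 rises to a double bond and C5-O3 drops to a single bond. At the saddle point the reacting atoms C1, C5, O3, H6, N6 and C9 form a ring of six atoms. The products are ethanimine, with C9 now bearing a methyl group and one hydrogen and N6 one hydrogen, and a new carbon centre at C5 bearing a methyl group, an amino group, a hydroxyl group through O3 and an ethyl group through C1.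

The two barriers are taken from the separated molecules; one level serves throughout, B3LYP-D3(BJ)/def2-SVP, for geometries and harmonic frequencies too; free energies are for ideal gases at 1 atm each, 298.15 K; in this class two molecules meet at the saddle point. To reach a free energy of activation the electronic barrier is corrected for zero-point energy, for thermal enthalpy and, through minus the temperature times its change, for entropy. This step's barrier: 75.0 kcal/mol in electronic energy, 86.5 kcal/mol in free energy; the correction is +11.5 kcal/mol. By itself the entropy term is +14.4 kcal/mol: two molecules that moved freely are one unit at the saddle point, and that motion is now vibration. 92 of this class's steps give a median correction of +11.3 kcal/mol; their middle four fifths span +9.6 kcal/mol to +12.6 kcal/mol; the step told here lies inside that range. With 11.3 kcal/mol added, the electronic barrier met the barrier in free energy within 1.7 kcal/mol in at least four of five counted steps; the same serves for a further step of the class. Checked on this step itself: 86.3 kcal/mol from the rule, 86.5 kcal/mol from the calculation, a distance of 0.2 kcal/mol, inside the margin.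

How often such an estimate holds was counted on some computed cases of the class; for further cases it may hold less often.

On the same geometries the more reliable ωB97M-V/def2-TZVP gives this step an electronic barrier of 85.0 kcal/mol.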